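`C=N[CH:5]([OH:3])[C:4](=C)[CH:7]=[O:1]`

Take the ring of six reacting atoms at the saddle point, O1, C7, C4, C5, O3 and H3, in this reaction: `C=N[CH:5]([OH:3])[C:4](=C)[CH:7]=[O:1]>>C=[C:4]=[CH:7][OH:1].C=N[CH:5]=[O:3]`. The steps of one class all share one pattern of changing bonds between the same elements; in this step a hydrogen-oxygen bond forms, a carbon-carbon bond breaks, a hydrogen-oxygen bond breaks, a carbon-carbon single bond becomes a double bond, a carbon-oxygen single bond becomes a double bond and a carbon-oxygen double bond becomes a single bond; the members are steps that start from one molecule, taken from two public data sets and computed anew. Membership goes by the changing bonds and by which of them share an atom, not by what else the molecule bears; the largest member has 10 non-hydrogen atoms.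

What do you start from? One open-chain molecule, `C=N[CH:5]([OH:3])[C:4](=C)[CH:7]=[O:1]`. Which atom carries what? C5 bears a hydrogen, the hydroxyl oxygen O3 and a nitrogen, and that nitrogen is doubly bonded to a methylene carbon. H3 is the hydroxyl hydrogen on O3. C4 is joined to C5 and to C7, and it bears a methylene end through a double bond. C7 is an aldehyde carbon: it bears a hydrogen and the carbonyl oxygen O1.

Which bonds change? O3-H3 breaks and O1-H3 forms, which puts H3 on the aldehyde oxygen. C4-C5 breaks, and the one molecule comes apart into two. C5-O3 rises to a double bond. C7-C4 rises to a double bond, and C7-O1 drops to a single bond.

What is new in the products? In `C=[C:4]=[CH:7][OH:1]`, C4 bears two double bonds and C7 a hydroxyl group. In `C=N[CH:5]=[O:3]`, C5 is a carbonyl carbon, bearing O3, its hydrogen and the nitrogen.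

Measured from the minimum at the reactant end of the path, the two barriers share one level, B3LYP-D3(BJ)/def2-SVP in the gas phase, which also gave geometries and harmonic frequencies; in this class one molecule passes through the saddle point. At absolute zero the vibrations still hold energy, the zero-point energy; its change up to the saddle point corrects the electronic barrier. In electronic energy the barrier is 45.2 kcal/mol, with zero-point energy 41.0 kcal/mol: this step's correction comes to -4.2 kcal/mol. Four in five of 31 counted steps of the class show a correction from -4.4 kcal/mol to -2.2 kcal/mol, median -3.7 kcal/mol; this step's correction lies inside that range. An estimate for a further step of the class: its electronic barrier with 3.7 kcal/mol taken off, give or take 1.5 kcal/mol; at least four counted steps in five bear that out. Applied here the rule yields 41.5 kcal/mol, the calculation 41.0 kcal/mol; that leaves 0.5 kcal/mol, which is inside the margin. This step's electronic barrier is better taken from ωB97M-V/def2-TZVP, which on the same geometries gives 52.4 kcal/mol.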